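`C1CC([NH2+:3][BH3-:6])C1.C[N:5]=[CH2:4]`

Let's look at what sits on the reacting atoms before we draw any arrows. N3 carries the cyclobutyl group, the hydrogen H3 and the boron B6, and it bears a formal plus charge. B6 bears the formal minus charge and carries three hydrogens, one of them named H6. The other molecule is small: N5 carries a methyl group and a double bond to C4, and C4 is a methylene end. On the board the whole thing looks like this: `C1CC([NH2+:3][BH3-:6])C1.C[N:5]=[CH2:4]>>C1CC([NH:3][BH2:6])C1.C[NH:5][CH3:4]`. As drawn, from left to right, this step is a transfer of two hydrogens from an amine borane to an imine. Reading across, H3-N5 and H6-C4 form, while H3-N3 and B6-H6 break, and C4-N5 drops to a single bond.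

What would we say with only these drawings in hand? The forecaster pictured H6 going to C4 and H3 going to N5 in one cyclic passage. The forecaster reasoned that the hydride transfer should run ahead of the proton transfer within that one step. The forecaster argued that bond making should offset bond breaking all along the way, and it expected the cyclic arrangement to avoid charge separation. The forecaster reasoned that the new H6-C4 and H3-N5 bonds, with a boron-nitrogen double bond, should outweigh the lost B6-H6 and H3-N3 bonds and the pi part of C4-N5. It expected the reduction of imine to amine to be strongly exothermic, and it thought the loss of hydrogen from the amine borane should be mildly downhill.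

Before any energy goes on the board, we fix our convention: the level is ωB97M-V/def2-TZVP//B3LYP-D3(BJ)/def2-SVP in the gas phase, the energies are given in electronic energy and a barrier is counted from the separated molecules, unless something else is named. The calculation gives a 13.7 kcal/mol barrier in electronic energy above the separated molecules at ωB97M-V/def2-TZVP//B3LYP-D3(BJ)/def2-SVP in the gas phase. The blind forecast of 21.0 kcal/mol for the barrier in electronic energy above the separated molecules at ωB97M-V/def2-TZVP//B3LYP-D3(BJ)/def2-SVP in the gas phase came out 7.3 kcal/mol too high.

Now, where do we start counting? The two partners can also sit together in a complex at the reactant end of the path, and that gives us a second zero. From there we have a 23.8 kcal/mol barrier in electronic energy above the complex of the two partners at ωB97M-V/def2-TZVP//B3LYP-D3(BJ)/def2-SVP in the gas phase. We can compare the two zeros once more on the level of the geometries themselves. Counted from the complex of the two partners the barrier in electronic energy at B3LYP-D3(BJ)/def2-SVP in the gas phase is 13.4 kcal/mol higher than counted from the separated molecules. The depth of the complex is no sharp number here: in a double-zeta basis close partners borrow each other's basis functions, and that lowers both the complex and the transition state by a few kcal/mol against the separated molecules.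

Next we keep the geometries and change only the method. On the geometries optimised at B3LYP-D3(BJ)/def2-SVP, the saddle point's and those of the minima on both sides, the barrier in electronic energy above the separated molecules in the gas phase comes to 5.1 kcal/mol at B3LYP-D3(BJ)/def2-SVP, 13.9 kcal/mol at B3LYP/6-31G(d), 10.5 kcal/mol at M06-2X/6-31G(d), 6.4 kcal/mol at PBE0-D3(BJ)/def2-TZVP and 13.7 kcal/mol at ωB97M-V/def2-TZVP. We write the differences beside these entries, one at a time. Beginning with the smaller basis, with B3LYP-D3(BJ)/def2-SVP as the reference, B3LYP/6-31G(d)//B3LYP-D3(BJ)/def2-SVP gives a barrier, counted from the separated molecules, that is 8.8 kcal/mol higher, in electronic energy in the gas phase (this shift includes the effect of dropping the dispersion correction). Next on the board, with B3LYP-D3(BJ)/def2-SVP as the reference, M06-2X/6-31G(d)//B3LYP-D3(BJ)/def2-SVP gives a barrier, counted from the separated molecules, that is 5.4 kcal/mol higher, in electronic energy in the gas phase. One entry remains: with B3LYP-D3(BJ)/def2-SVP as the reference, PBE0-D3(BJ)/def2-TZVP//B3LYP-D3(BJ)/def2-SVP gives a barrier, counted from the separated molecules, that is 1.3 kcal/mol higher, in electronic energy in the gas phase.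

Where does the step lead? The path ends with a reaction energy of -22.5 kcal/mol in electronic energy between the minima at the two ends of the path at ωB97M-V/def2-TZVP//B3LYP-D3(BJ)/def2-SVP in the gas phase. The geometry's method gives a reaction energy of -22.2 kcal/mol in electronic energy between the minima at the two ends of the path at B3LYP-D3(BJ)/def2-SVP in the gas phase. The free molecules show a reaction energy of -29.1 kcal/mol in electronic energy between the separate, relaxed molecules of the two sides at ωB97M-V/def2-TZVP//B3LYP-D3(BJ)/def2-SVP in the gas phase. The blind forecast of -28.0 kcal/mol for the reaction energy in electronic energy between the separate, relaxed molecules of the two sides at ωB97M-V/def2-TZVP//B3LYP-D3(BJ)/def2-SVP in the gas phase came out 1.1 kcal/mol too high, which counts as a hit.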